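`c1ccc([N+:2](=[CH2:6])[O-:7])cc1.Cl[C:5]#[CH:4]`

Same in both reactions: the partner `[CH:4]#[C:5]Cl`, with chlorine on C5 and hydrogen on C4, and the reacting core of the other molecule, where the methylene carbon C6 is double-bonded to N2 and O7 is single-bonded to N2, with a formal plus on N2 and a formal minus on O7. Full reactions with the labels on: `c1ccc([N+:2](=[CH2:6])[O-:7])cc1.Cl[C:5]#[CH:4]>>Cl[C:5]1=[CH:4][CH2:6][N:2](c2ccccc2)[O:7]1` for the phenyl member, `CC[N+:2](=[CH2:6])[O-:7].Cl[C:5]#[CH:4]>>CC[N:2]1[CH2:6][CH:4]=[C:5](Cl)[O:7]1` for the ethyl member. The drawn change is the same in each. C6-C4 forms, O7-C5 forms, and a five-membered ring closes through C6, C4, C5, O7 and N2. Also as drawn, C6-N2 is double on the left and single on the right, and C4-C5 is triple on the left and double on the right.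

One thing differs: the group on N2, phenyl in one member and ethyl in the other. N2 gains no new bond in either reaction. It is the atom between the two reacting ends, C6 and O7, and the varied group sits directly on it, next to both of them.

Open questions for later me: what does swapping the group do to the barrier, what does it do to the transition state, and what does it do to the place where the step ends?

Barrier next. Here the level is ωB97M-V/def2-TZVP//B3LYP-D3(BJ)/def2-SVP in the gas phase, energies are told in electronic energy and a barrier is measured from the separated molecules, save where something else is named. Going from the phenyl member to the ethyl member raises the barrier in electronic energy above the separated molecules at ωB97M-V/def2-TZVP//B3LYP-D3(BJ)/def2-SVP in the gas phase by 3.0 kcal/mol, from 9.4 kcal/mol to 12.4 kcal/mol.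

Now the two transition states, side by side. The bond orders are of Wiberg's kind, in the IAO basis and the charges are IAO charges, at B3LYP-D3(BJ)/def2-SVP. Position on the path comes up straight away: the transition state is early in both members. Then the bonds, one at a time. Start with C6-C4, the new bond at the carbon end attached to N2: how far has it come in each member? Then O7-C5, at the oxygen end: same question, and what charge sits on each of these four atoms? Over those two bonds and C6, O7, C4 and C5, the two members are about the same in the mean share of their change in bond order that the two forming bonds have made, the charge on C6, the charge on O7, the charge on C4, the charge on C5 and the synchronicity, all at the transition state.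

Where each step ends is the remaining question: the ring `ClC1=CCN(c2ccccc2)O1` for the phenyl member, the ring `CCN1CC=C(Cl)O1` for the ethyl member. The reaction energy in electronic energy between the separate, relaxed molecules of the two sides at ωB97M-V/def2-TZVP//B3LYP-D3(BJ)/def2-SVP in the gas phase for the ethyl member, -56.3 kcal/mol, is higher than that for the phenyl member, -59.0 kcal/mol.

One more look at the barriers, for me to set beside the pair above. The barrier in electronic energy above the separated molecules at B3LYP-D3(BJ)/def2-SVP in the gas phase for the ethyl member, 8.0 kcal/mol, is higher than that for the phenyl member, 5.0 kcal/mol.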